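Let us stand at the reactant end of the path, with every bond still as drawn, and put the whole step on the board: `C[N-:7][N+:5]#[C:8]C(F)(F)F.CCC/[CH:1]=[CH:9]/C>>CCC[C@@H:1]1[N:7](C)[N:5]=[C:8](C(F)(F)F)[C@H:9]1C`. As drawn, from left to right, this step is a 1,3-dipolar cycloaddition of a nitrile imine to an alkene.

Now we read the partners atom by atom. In the first partner a methyl group stands on N7, which carries a formal negative charge. N7 is joined to N5, which carries a formal positive charge, and N5 is joined to C8 by a triple bond. C8 bears the trifluoromethyl group. In the second partner C1 and C9 share a double bond; C1 bears a propyl chain and C9 bears a methyl group.

Each end of the three-atom unit N7, N5, C8 takes one carbon of that double bond, and the labels tell us which end meets which carbon. So two bonds form: C8-C9 and N7-C1. N5 takes no new partner and stays between N7 and C8. C9-C1 drops to a single bond. In the drawn product C8 and N5 are joined by a double bond, N7 and N5 by a single bond, and the formal charges are gone. The product as drawn holds a ring of five atoms, and both C1 and C9 are drawn with a defined configuration.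

We want numbers on the board now, and we fix what they mean. What follows is electronic energy at B3LYP-D3(BJ)/def2-SVP in the gas phase, with each barrier counted from the complex of the two partners, wherever nothing else is named. The bond orders are of Wiberg's kind, in the IAO basis and the charges are IAO charges.

We start with the pairs that are to be joined, C8 with C9 and N7 with C1. 2% into the stretch of the path in which the bonds change, the electronic energy at B3LYP-D3(BJ)/def2-SVP in the gas phase stands at 6.0 kcal/mol above the complex of the two partners; C8-C9 is 2.62 Å long (bond order 0.06), N7-C1 is 2.80 Å long (0.05).

Where on this stretch does the transition state lie? 25% of the stretch of the path in which the bonds change lies before the transition state. How high does it stand? For that saddle point we have a barrier that comes to 8.7 kcal/mol in electronic energy above the complex of the two partners at B3LYP-D3(BJ)/def2-SVP in the gas phase. Beside it we write a barrier that comes to 11.5 kcal/mol in electronic energy above the complex of the two partners at ωB97M-V/def2-TZVP//B3LYP-D3(BJ)/def2-SVP in the gas phase.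

How far have the two forming bonds come at that saddle point? At the transition state the two forming bonds stand, on average, at 21% of their change in bond order; under 40% counts as early and over 60% as late, so it is early; the per cent of the stretch measures something else, the place on the way.

And do the two new bonds change together or one after the other? Along the path N7-C1 lags behind C8-C9. Along the path the bonds change in one stage. Where along the stretch does each new bond reach the midpoint of its change? C8-C9 reaches half of its change at 38% of the stretch of the path in which the bonds change, and N7-C1 reaches half of its change at 56% of that stretch.

We turn to C9 and C1, the carbons of the old double bond, and to their new neighbours C8 and N7. 73% into the stretch of the path in which the bonds change, the electronic energy at B3LYP-D3(BJ)/def2-SVP in the gas phase stands at 18.7 kcal/mol below the complex of the two partners; C8-C9 is 1.56 Å long (bond order 0.92), N7-C1 is 2.07 Å long (0.64). At 73% of that stretch the path is not yet at its end: the energy there lies 44.5 kcal/mol above the minimum at the product end of the path. The calculation gives a -63.2 kcal/mol reaction energy in electronic energy between the minima at the two ends of the path at B3LYP-D3(BJ)/def2-SVP in the gas phase.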